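Notes to self on the nitrile to isocyanide step, `C#C[C@H:6](C)[C:2]#[N:9]>>C#C[C@H:6](C)[N+:9]#[C-:2]`. Start from the drawing. C6 is a stereocentre carrying four things: a hydrogen, a methyl group, an ethynyl group and the cyano group, attached through its carbon C2. C2 is triply bonded to N9, and N9 has no other neighbour. In the product `[C-:2]#[N+:9][C@@H:6](C)C#C` the same two-atom unit is still there and still drawn with a triple bond, but it is turned round: N9 now sits on C6 and bears a formal positive charge, while C2 is terminal with a formal negative charge. The methyl and ethynyl groups on C6 are drawn unchanged on both sides.

The bookkeeping is short. C6-C2 breaks. C6-N9 forms. Nothing else in the list of bonds is touched, and both changes happen in the same step at one carbon.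

The saddle point and the minima on either side of it were optimised at B3LYP-D3(BJ)/def2-SVP in the gas phase; the other levels are single points on those structures. Questions to keep open while reading on: how high is the barrier for swinging the cyano unit round on C6? What does going to each of the other levels do to that number?

Convention for everything below: unless something else is named, an energy here is an electronic energy at B3LYP-D3(BJ)/def2-SVP in the gas phase, and a barrier is counted from the minimum at the reactant end of the path.

Shifts come ahead of the absolute values, starting with the level that keeps the basis set of the optimisation. Set against B3LYP-D3(BJ)/def2-SVP, B3LYP/def2-SVP//B3LYP-D3(BJ)/def2-SVP moves the barrier, counted from the minimum at the reactant end of the path, by 0.4 kcal/mol, which counts as about the same, both in electronic energy in the gas phase. Next, the level with the other functional and the other basis set: set against B3LYP-D3(BJ)/def2-SVP, M06-2X/def2-TZVP//B3LYP-D3(BJ)/def2-SVP lowers the barrier, counted from the minimum at the reactant end of the path, by 3.3 kcal/mol, both in electronic energy in the gas phase.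

Now the barriers themselves, in the same order of levels. For this one saddle point, the barrier in electronic energy above the minimum at the reactant end of the path in the gas phase, always with the saddle point and the minima on both sides as optimised at B3LYP-D3(BJ)/def2-SVP, comes to 61.8 kcal/mol at B3LYP-D3(BJ)/def2-SVP, 62.2 kcal/mol at B3LYP/def2-SVP and 58.5 kcal/mol at M06-2X/def2-TZVP.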